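`Cl[c:7]1o[cH:1][cH:3][cH:9]1.CC(=O)/[CH:5]=[CH:2]/Cl`

Student: If a paper gives me one barrier for this cycloaddition, how much does that number depend on the level named beside it?

Tutor: Begin with the ring of atoms in which the bonds change. At the saddle point the reacting atoms C7, C9, C3, C1, C2 and C5 form a ring of six; the calculation describes it as endo, with the enone s-cis. The diene is the chlorofuran `Cl[c:7]1o[cH:1][cH:3][cH:9]1`, in which C7 carries a chlorine atom and C1 a hydrogen atom, with the ring oxygen joining the two. Its partner is `CC(=O)/[CH:5]=[CH:2]/Cl`, where C5 bears the acetyl group and C2 a chlorine atom. Two bonds form: C7-C5 is a new bond and C1-C2 is a new bond. Inside the furan, C7-C9 drops to a single bond, C3-C1 drops to a single bond, and C9-C3 rises to a double bond. C5-C2 drops to a single bond. The result is the oxygen-bridged bicycle `CC(=O)[C@@H:5]1[C@@:7]2(Cl)O[C@H:1]([CH:3]=[CH:9]2)[C@H:2]1Cl`.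

The saddle point and the minima on both sides were optimised at B3LYP-D3(BJ)/def2-SVP; every other level is a single point on those structures. Before any energy, the convention: barriers are counted from the separated molecules; unless something else is named they are given in electronic energy, in the gas phase, at B3LYP-D3(BJ)/def2-SVP.

What does leaving the geometry's own level do to the barrier? How high is the barrier at each level? Take the shifts to start with, one name after another. Keeping the basis set and removing the dispersion term, set against B3LYP-D3(BJ)/def2-SVP, B3LYP/def2-SVP//B3LYP-D3(BJ)/def2-SVP raises the barrier, counted from the separated molecules, by 10.8 kcal/mol, both in electronic energy in the gas phase. Next comes the triple-zeta basis set: set against B3LYP-D3(BJ)/def2-SVP, B3LYP-D3(BJ)/def2-TZVP//B3LYP-D3(BJ)/def2-SVP raises the barrier, counted from the separated molecules, by 4.2 kcal/mol, both in electronic energy in the gas phase. Now the second family of names, in its two basis sets. Set against B3LYP-D3(BJ)/def2-SVP, M06-2X/6-31G(d)//B3LYP-D3(BJ)/def2-SVP raises the barrier, counted from the separated molecules, by 1.7 kcal/mol, both in electronic energy in the gas phase. Set against B3LYP-D3(BJ)/def2-SVP, M06-2X/def2-TZVP//B3LYP-D3(BJ)/def2-SVP raises the barrier, counted from the separated molecules, by 5.2 kcal/mol, both in electronic energy in the gas phase. For the remaining level, set against B3LYP-D3(BJ)/def2-SVP, ωB97M-V/def2-TZVP//B3LYP-D3(BJ)/def2-SVP raises the barrier, counted from the separated molecules, by 4.6 kcal/mol, both in electronic energy in the gas phase.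

With the shifts in hand, here are the heights themselves: on the geometries optimised at B3LYP-D3(BJ)/def2-SVP, the saddle point's and those of the minima on both sides, the barrier in electronic energy above the separated molecules in the gas phase comes to 13.4 kcal/mol at B3LYP-D3(BJ)/def2-SVP, 24.2 kcal/mol at B3LYP/def2-SVP, 17.6 kcal/mol at B3LYP-D3(BJ)/def2-TZVP, 15.0 kcal/mol at M06-2X/6-31G(d), 18.6 kcal/mol at M06-2X/def2-TZVP and 18.0 kcal/mol at ωB97M-V/def2-TZVP.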